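Bonds to make and break in `COC(=O)[C:7](C(=O)OC)([CH3:3])[O:6][C:9](SC)=[S:4]>>COC(=O)[C:7](C(=O)OC)=[CH2:3].CS[C:9](=[O:6])[SH:4]`: H3-S4 forms, H3-C3 breaks, C7-O6 breaks. Three more change order: C3-C7 rises to a double bond, O6-C9 rises to a double bond, C9-S4 drops to a single bond.

Note to self: go through the reactant `COC(=O)[C:7]([CH3:3])([O:6][C:9](=[S:4])SC)C(=O)OC` atom by atom. C7 is a quaternary carbon with four groups on it: two methyl ester groups, the methyl carbon C3, and O6. O6 links C7 to C9, the thiocarbonyl carbon. C9 carries S4 as its doubly bonded sulfur, plus a methylthio group. H3 is one of the three hydrogens on C3.

Now trace the chain: H3, C3, C7, O6, C9, S4. H3 is at one end and S4 at the other, and the new H3-S4 bond joins the two ends. At the saddle point the reacting atoms form a ring of six: H3, C3, C7, O6, C9 and S4.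

Valence bookkeeping, atom by atom. C3 loses H3 and gains a second bond to C7. C7 loses O6 and ends with three groups, the two ester carbons and C3. O6 loses C7 and gains a second bond to C9. C9 loses its second bond to S4. S4 gains H3.

Two molecules come out, and between them they hold every atom of the reactant. One is the alkene `[CH2:3]=[C:7](C(=O)OC)C(=O)OC`, with C3 as a methylene end on C7 and both ester groups still on C7. The other is `CS[C:9](=[O:6])[SH:4]`, where C9 carries O6 as a carbonyl oxygen, the methylthio group, and S4 with the former H3 on it. The ester groups and the methylthio group bear no labels, and their bonds stay as drawn.

What remains is the height of the saddle point on this path.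

Energies are electronic, at B3LYP-D3(BJ)/def2-SVP; the barrier is counted from the minimum at the reactant end of the path; each number in a solvent rests on single points at the gas-phase geometries and is set against the gas phase; 0.5 kcal/mol or less counts as about the same.

The calculation gives this step a barrier of 35.5 kcal/mol in the gas phase.

With the conductor-like model, acetonitrile lowers the barrier by 0.7 kcal/mol; toluene lowers it by 0.3 kcal/mol: the second counts as about the same as in the gas phase.

With SMD, acetonitrile lowers the barrier by 0.4 kcal/mol; toluene raises it by 0.1 kcal/mol: both count as about the same as in the gas phase.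

The conductor-like model and SMD lie within 0.5 kcal/mol of each other in the barrier, for each solvent.

By charge is meant the IAO charge.

The named atoms are C3 with its hydrogen H3, C7, O6, C9 and S4; at them H3-S4 forms, H3-C3 and C7-O6 break, C3-C7 and O6-C9 rise to double bonds, and C9-S4 drops to a single bond.

Signs aside, the named atoms bear 0.11 e more charge at the transition state than at the reactant end of the path.

Take 100 steps computed alike whose named atoms bear over 0.10 e more charge, signs aside, at the transition state: acetonitrile in the conductor-like model lowers the barrier in 64 of them, leaves it about the same in 21 and raises it in 15; this step is among the 64 with the lower barrier; in SMD acetonitrile leaves this step's barrier about the same. B3LYP-D3(BJ)/def2-SVP puts this step's gas-phase barrier too low: on the same geometries ωB97M-V/def2-TZVP gives 44.0 kcal/mol.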